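`Br[C:5]#[N+:9][O-:7].C[C:6](C)=[CH:2]Cl`

I start with the drawings. One molecule is `[O-:7][N+:9]#[C:5]Br`: bromine on C5, then N9, then O7 at the other end. The other is an alkene. C6 carries two methyl groups. C2 carries one hydrogen and the group that varies. The chloro member has a chlorine atom there, `C[C:6](C)=[CH:2]Cl`. The formyl member has a formyl group there, `C[C:6](C)=[CH:2]C=O`. C5-C2 forms. O7-C6 forms. The reacting atoms close a ring of five atoms, and I get `C[C:6]1(C)[O:7][N:9]=[C:5](Br)[C@H:2]1Cl` and `C[C:6]1(C)[O:7][N:9]=[C:5](Br)[C@H:2]1C=O`. Everything else is shared. The one change sits directly on C2, an atom that gains a bond.

What should that change do? The forecaster reasoned that the formyl group would pull electron density out of the double bond. It argued that this group should lower the alkene's empty orbital and shrink the frontier gap. The forecaster expected the formyl group to stay conjugated with C2 in the transition state. It assumed that some conjugation with the double bond would be lost, and it judged that the gain in orbital interaction would outweigh that loss. The forecaster thought the chlorine would be a weaker actor with little pull on the empty orbital. The forecaster expected the formyl member to have the lower barrier, and it guessed a definite gap between the two.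

Barriers are counted from the separated molecules; unless something else is named they are given in electronic energy, in the gas phase, at ωB97M-V/def2-TZVP//B3LYP-D3(BJ)/def2-SVP. The blind forecast that the formyl member would have the lower barrier holds: the barrier in electronic energy above the separated molecules at ωB97M-V/def2-TZVP//B3LYP-D3(BJ)/def2-SVP in the gas phase for the chloro member, 12.0 kcal/mol, is higher than that for the formyl member, 9.8 kcal/mol. Now the size of the gap. The blind forecast of 2.0 kcal/mol for the gap by which the formyl member would lie below the other, both barriers taken in electronic energy above the separated molecules at ωB97M-V/def2-TZVP//B3LYP-D3(BJ)/def2-SVP in the gas phase, came out 0.2 kcal/mol too small, which counts as a hit.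

Put as one difference, the barrier in electronic energy above the separated molecules at ωB97M-V/def2-TZVP//B3LYP-D3(BJ)/def2-SVP in the gas phase of the chloro member lies 2.2 kcal/mol above that of the formyl member. I note one further pair of barriers. The barrier in electronic energy above the separated molecules at B3LYP-D3(BJ)/def2-SVP in the gas phase for the chloro member, 7.0 kcal/mol, is higher than that for the formyl member, 5.5 kcal/mol.

Now I look inside each transition state. The charges are IAO charges and the bond orders are of Wiberg's kind, in the IAO basis, at B3LYP-D3(BJ)/def2-SVP. The two new bonds are C5-C2 and O7-C6, and I take them as a pair. The two members are about the same in the mean share of their change in bond order that the two forming bonds have made, the charge on C5 and the charge on O7, all at the transition state. The formyl member gets its own check. C5-C2 and O7-C6 are about equally far along at the transition state of the formyl member. How evenly do the bonds change in each member? The synchronicity at the transition state of the chloro member, 0.85, is smaller than that at the transition state of the formyl member, 0.98. I settle the position on the path next. The transition state is early in both members. Where does the step end? The reaction energy in electronic energy between the separate, relaxed molecules of the two sides at ωB97M-V/def2-TZVP//B3LYP-D3(BJ)/def2-SVP in the gas phase for the chloro member, -57.6 kcal/mol, is lower than that for the formyl member, -55.3 kcal/mol.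

Back to the carbon that holds the group, C2. The charge on C2 at the transition state of the chloro member, -0.18 e, is more positive than that at the transition state of the formyl member, -0.23 e. Its neighbour across the old double bond is C6, the atom that takes O7. The charge on C6 at the transition state of the formyl member, 0.13 e, is more positive than that at the transition state of the chloro member, 0.07 e. Does the charge on C6 go along with the barrier here?

In this pair the lower barrier in electronic energy above the separated molecules at ωB97M-V/def2-TZVP//B3LYP-D3(BJ)/def2-SVP in the gas phase goes with the more positive charge on C6 at the transition state.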